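`C[C:8]#[C:6]O.C#[C:3][C:2](C)=O`

Let us begin with what we can see on the board. In the first molecule a hydroxyl group sits on C6 and a methyl group on C8, and these two carbons share a triple bond. In the second molecule C2 is a carbonyl carbon that bears a methyl group, and it is bonded to C3, which belongs to a terminal triple bond. Here is the reaction as drawn: `C[C:8]#[C:6]O.C#[C:3][C:2](C)=O>>C#[C:3]/[C:8](C)=[C:6](/O)[C:2](C)=O`. Comparing the two sides, C2-C6 forms, C3-C8 forms and C2-C3 breaks, so two bonds form and one breaks. C6-C8 goes from the triple bond on the left to the double bond on the right. The ethynyl group has moved from C2 to C8. At the transition state the reacting atoms form a ring of four atoms.

What would one expect from the structures alone? The forecaster reasoned that C6 would attack the carbonyl carbon C2 as the natural first event. The forecaster reasoned that this new bond would leave positive character at C8. The ethynyl group should then migrate from C2 across to C8 and break C2-C3 as it forms C3-C8. The forecaster concluded that one transition state would cover two distinguishable stages of addition and then migration. The forecaster judged that the transition state would be central, with the overall reorganisation of bonds roughly midway. The forecaster reasoned that a neutral alkyne attacking a ketone would find no stabilisation for its separated charges. The bridged geometry of the migrating group should add to the cost of the climb.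

Now to the calculation, with our terms fixed: energies are given in electronic energy at B3LYP-D3(BJ)/def2-SVP in the gas phase, unless something else is named, and a barrier is counted from the complex of the two partners. Likewise, bond orders are Wiberg bond orders in the IAO basis.

Where does the transition state lie? The transition state lies at 41% of the stretch of the path in which the bonds change. The bonds to watch there are C2-C6, C3-C8 and C2-C3: at 41% of the stretch of the path in which the bonds change the electronic energy at B3LYP-D3(BJ)/def2-SVP in the gas phase is 54.9 kcal/mol above the complex of the two partners, with C2-C6 at 1.59 Å (bond order 0.76), C3-C8 at 2.04 Å (0.33), C2-C3 at 1.59 Å (0.80). At the transition state, C3-C8 is less advanced than C2-C6, and at the transition state, C2-C3 is less advanced than C2-C6. As to its place on the path, the blind forecast that the transition state would be central holds: judged by how far the bond changes have come at the transition state, 43% on average (under 40% early, over 60% late), the transition state is central; the per cent of the stretch says where it lies on the way, which is another measure.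

How high is the climb? The calculation gives a 56.7 kcal/mol barrier in electronic energy above the complex of the two partners at ωB97M-V/def2-TZVP//B3LYP-D3(BJ)/def2-SVP in the gas phase. The path itself carries a 54.9 kcal/mol barrier in electronic energy above the complex of the two partners at B3LYP-D3(BJ)/def2-SVP in the gas phase. The blind forecast of 36.0 kcal/mol for the barrier in electronic energy above the complex of the two partners at B3LYP-D3(BJ)/def2-SVP in the gas phase was 18.9 kcal/mol too low.

Do the bonds change together or one after the other? Along the path C2-C6 changes before C3-C8. C2-C6 is half changed at 27% of the stretch of the path in which the bonds change. C3-C8 is half changed at 49% of that stretch, and C2-C3 is half changed at 54% of that stretch. On the sequence of bonds, the blind forecast that C2-C6 would change before C2-C3 along the path holds: along the path C2-C6 changes before C2-C3. The forecast that the path would run in two stages does not hold: along the path the bonds change in one stage.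

We return to C2-C3 and C3-C8: at 99% of the stretch of the path in which the bonds change the electronic energy at B3LYP-D3(BJ)/def2-SVP in the gas phase is 24.4 kcal/mol below the complex of the two partners, with C2-C6 at 1.51 Å (bond order 0.94), C3-C8 at 1.44 Å (1.10), C2-C3 at 2.43 Å (0.03). At 99% of that stretch the path is not yet at its end: the energy there lies 27.8 kcal/mol above the minimum at the product end of the path. We close on a reaction energy in electronic energy between the minima at the two ends of the path at B3LYP-D3(BJ)/def2-SVP in the gas phase that comes to -52.2 kcal/mol.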